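Look at the two drawings and start with what they share. Both reactions take the same cyclic enol ether, `[CH:1]1=[CH:9]OCC1`, and bring a ketene to it: `O=[C:2]=[CH:7]Cl` in the chloro member, `CS[CH:7]=[C:2]=O` in the methylthio member. Two bonds form, C7-C1 and C2-C9. C2 is the central ketene carbon, the one that carries the oxygen, and C9 is the alkene carbon joined to the ring oxygen. What differs? One group, and it sits on C7: a chlorine atom in one member, a methylthio group in the other. C7 is itself a reacting atom: the new bond to C1 forms there.

What can you work out from that alone? The forecaster reasoned that the attack of C9 on C2 would be the decisive interaction. It thought that chlorine would withdraw strongly through the sigma framework and make C2 a better electrophile. The forecaster expected sulfur to donate into the in-plane ketene orbital and to blunt the electrophilicity of C2. It concluded that the chloro ketene would have the lower transition state, and that the methylthio ketene would sit above it by a definite gap.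

What follows is electronic energy at ωB97M-V/def2-TZVP on geometries from B3LYP-D3(BJ)/def2-SVP in the gas phase wherever nothing else is named, with each barrier counted from the separated molecules. The blind forecast that the chloro member would have the lower barrier holds: the barrier in electronic energy above the separated molecules at ωB97M-V/def2-TZVP//B3LYP-D3(BJ)/def2-SVP in the gas phase for the methylthio member, 25.9 kcal/mol, is higher than that for the chloro member, 22.1 kcal/mol. On the size of the gap, the blind forecast of 4.0 kcal/mol for the gap by which the chloro member would lie below the other, both barriers taken in electronic energy above the separated molecules at ωB97M-V/def2-TZVP//B3LYP-D3(BJ)/def2-SVP in the gas phase, came out 0.2 kcal/mol too large, which counts as a hit. Going from the one group on C7 to the other, the barrier in electronic energy above the separated molecules at ωB97M-V/def2-TZVP//B3LYP-D3(BJ)/def2-SVP in the gas phase of the methylthio member lies 3.8 kcal/mol above that of the chloro member.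

Now look at each transition state. The bond orders are of Wiberg's kind, in the IAO basis and the charges are IAO charges, at B3LYP-D3(BJ)/def2-SVP. Which bond do you ask about now? Take the one that ends on the changed atom, C7-C1. C7-C1 at the transition state of the chloro member, 2.58 Å, is shorter than that bond at the transition state of the methylthio member, 2.74 Å. And the partner bond at the other end of the ketene, C2-C9? The two members are about the same in the C2-C9 distance, the charge on C2 and the charge on C9, all at the transition state.

Within each member, compare the two forming bonds. C2-C9 at the transition state of the chloro member, 1.73 Å, is shorter than C7-C1, 2.58 Å, and C2-C9 is further along than C7-C1 at the transition state of the chloro member. Turn to the methylthio member: C2-C9 at the transition state of the methylthio member, 1.75 Å, is shorter than C7-C1, 2.74 Å, and at the transition state of the methylthio member, C2-C9 is further along than C7-C1. Where on the path do the two stand? The transition state is central in both members.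

What charge sits on the two atoms of C7-C1? The charge on C7 at the transition state of the methylthio member, -0.38 e, is more negative than that at the transition state of the chloro member, -0.27 e, and the charge on C1 at the transition state of the methylthio member, -0.11 e, is more negative than that at the transition state of the chloro member, -0.07 e. Where does each step end? The reaction energy in electronic energy between the separate, relaxed molecules of the two sides at ωB97M-V/def2-TZVP//B3LYP-D3(BJ)/def2-SVP in the gas phase for the methylthio member, -24.8 kcal/mol, is higher than that for the chloro member, -31.0 kcal/mol. One further pair of barriers belongs here: the barrier in electronic energy above the separated molecules at B3LYP-D3(BJ)/def2-SVP in the gas phase for the methylthio member, 17.8 kcal/mol, is higher than that for the chloro member, 16.4 kcal/mol.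

Does the distance at the transition state go along with the barrier here?

In this pair the lower barrier in electronic energy above the separated molecules at ωB97M-V/def2-TZVP//B3LYP-D3(BJ)/def2-SVP in the gas phase goes with the shorter C7-C1 distance at the transition state.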